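I look at the groups on the reacting atoms first: `c1coc(/[CH:9]=[CH:5]/[CH:2]=[CH2:3])c1.FC(F)[CH:6]=[O:7]>>FC(F)[C@H:6]1[C@H:9](c2ccco2)[CH:5]=[CH:2][CH2:3][O:7]1`. C9 carries a furan ring and closes one end of the diene. C3 closes the other end as a bare methylene. C6 carries a difluoromethyl group and a hydrogen, and it is double-bonded to O7. The step drawn here, read from left to right, is a hetero-Diels-Alder reaction of a diene with a heterodienophile. C9-C6 and C3-O7 form, two new bonds. C5-C2 rises to a double bond. C9-C5 drops to a single bond, and so do C2-C3 and C6-O7. The product ring holds six atoms: C6, C9, C5, C2, C3 and O7. This path is the exo one.

How high should the climb be? The forecaster reasoned that the furan ring made C9 the nucleophilic end, which is probably mistaken, as this electron-rich ring should give that role to the far end, C3. The forecaster reasoned that the difluoromethyl group made C6 strongly electron-poor. On the forecaster's reasoning, that pairing should lower the barrier against an unactivated carbonyl partner. The gas phase should offer no stabilisation for separated charge, which would keep the barrier somewhat above a fully polarised case.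

And the energy of the whole step? The forecaster argued that two pi bonds were traded for two sigma bonds. The new six-membered ring should make that strongly favourable. Lost conjugation between the diene and the furan ring should temper it. An aldehyde partner should also release less than an all-carbon one.

I need a convention before I commit to anything. The level is ωB97M-V/def2-TZVP//B3LYP-D3(BJ)/def2-SVP in the gas phase, the energies are given in electronic energy and a barrier is counted from the separated molecules, unless something else is named. The climb from the two free partners comes to a 22.9 kcal/mol barrier at ωB97M-V/def2-TZVP//B3LYP-D3(BJ)/def2-SVP in the gas phase, in electronic energy, above the separated molecules. The blind forecast of 16.0 kcal/mol for the barrier in electronic energy above the separated molecules at ωB97M-V/def2-TZVP//B3LYP-D3(BJ)/def2-SVP in the gas phase proved 6.9 kcal/mol too low.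

Now I walk through the kinds of energy. The next kind lands me on a 25.1 kcal/mol barrier at ωB97M-V/def2-TZVP//B3LYP-D3(BJ)/def2-SVP in the gas phase, in electronic energy with zero-point energy, above the separated molecules. The enthalpy of activation is the heat content of the transition state minus that of the reactants, with zero-point and thermal energy included. For that quantity I write down a 24.0 kcal/mol barrier at ωB97M-V/def2-TZVP//B3LYP-D3(BJ)/def2-SVP in the gas phase, in enthalpy, above the separated molecules. Free energy brings me to a 39.0 kcal/mol barrier at ωB97M-V/def2-TZVP//B3LYP-D3(BJ)/def2-SVP in the gas phase, in free energy (harmonic, 1 atm), above the separated molecules. The low modes get their own treatment, and I note a 39.6 kcal/mol barrier at ωB97M-V/def2-TZVP//B3LYP-D3(BJ)/def2-SVP in the gas phase, in free energy (low modes after Grimme, 1 atm), above the separated molecules. The standard state is the remaining switch, and it leaves me with a 37.1 kcal/mol barrier at ωB97M-V/def2-TZVP//B3LYP-D3(BJ)/def2-SVP in the gas phase, in free energy (harmonic, 1 M), above the separated molecules. Both switches at once give a 37.7 kcal/mol barrier at ωB97M-V/def2-TZVP//B3LYP-D3(BJ)/def2-SVP in the gas phase, in free energy (low modes after Grimme, 1 M), above the separated molecules.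

Now the zero of the count. Up to here I started from the separated molecules. The complex of the two partners is the other starting point. From that minimum the saddle point stands at a 23.6 kcal/mol barrier at ωB97M-V/def2-TZVP//B3LYP-D3(BJ)/def2-SVP in the gas phase, in electronic energy, above the complex of the two partners. In free energy the same start carries a 27.6 kcal/mol barrier at ωB97M-V/def2-TZVP//B3LYP-D3(BJ)/def2-SVP in the gas phase, in free energy (low modes after Grimme, 1 atm), above the complex of the two partners.

Where does the step lead? The path ends with a reaction energy of -25.5 kcal/mol at ωB97M-V/def2-TZVP//B3LYP-D3(BJ)/def2-SVP in the gas phase, in electronic energy, between the minima at the two ends of the path. The geometry level shows a reaction energy of -20.6 kcal/mol at B3LYP-D3(BJ)/def2-SVP in the gas phase, in electronic energy, between the minima at the two ends of the path. The two sides show a reaction energy of -27.7 kcal/mol at ωB97M-V/def2-TZVP//B3LYP-D3(BJ)/def2-SVP in the gas phase, in electronic energy, between the separate, relaxed molecules of the two sides. The blind forecast of -21.0 kcal/mol for the reaction energy in electronic energy between the separate, relaxed molecules of the two sides at ωB97M-V/def2-TZVP//B3LYP-D3(BJ)/def2-SVP in the gas phase proved 6.7 kcal/mol too high.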